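Read from the left of `CC[C:4](=[O:5])/[C:3](C1CC1)=[C:2](/C)[O:1][C:8](C)=O>>CC/[C:4]([O:5][C:8](C)=O)=[C:3](\C1CC1)[C:2](C)=[O:1]`, C2 carries a methyl group and O1, and O1 carries the acetyl group through C8. C3, next to C2, carries a cyclopropyl ring and is joined to C2 by a double bond. C4 carries an ethyl group and is the carbonyl carbon of O5. On the right-hand side the acetyl group stands on O5, and O1 is the carbonyl oxygen on C2. The two ends of the chain therefore differ in their alkyl group, methyl on C2 and ethyl on C4. O5-C8 forms and O1-C8 breaks. C4-C3 rises to a double bond and C3-C2 drops to a single bond. C2-O1 rises to a double bond and O5-C4 drops to a single bond. As drawn, from left to right, this step is a 1,5-shift of an acyl group between the two oxygens of an enol ester of a 1,3-dicarbonyl compound.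

Two questions are open in this case. How high is the barrier at the level that produced the structures? And how far do the barrier and the reaction energy differ from level to level? The saddle point and the minima on both sides were optimised at B3LYP-D3(BJ)/def2-SVP, and each other level discussed here is a single point on those structures. The level is B3LYP-D3(BJ)/def2-SVP in the gas phase and the energies are given in electronic energy, unless something else is named; a barrier is counted from the reactant at its lowest located minimum. On that footing, the step has a 12.4 kcal/mol barrier in electronic energy above the reactant at its lowest located minimum at B3LYP-D3(BJ)/def2-SVP in the gas phase. Between its two sides, the calculation finds a 0.5 kcal/mol reaction energy in electronic energy between the separate, relaxed molecules of the two sides at B3LYP-D3(BJ)/def2-SVP in the gas phase. Each shift named below is counted against the level of the structures.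

The next level keeps the functional and exchanges the basis set, and the step there has a 12.1 kcal/mol barrier in electronic energy above the reactant at its lowest located minimum at B3LYP-D3(BJ)/6-31G(d)//B3LYP-D3(BJ)/def2-SVP in the gas phase. Its two sides are separated by a 0.2 kcal/mol reaction energy in electronic energy between the separate, relaxed molecules of the two sides at B3LYP-D3(BJ)/6-31G(d)//B3LYP-D3(BJ)/def2-SVP in the gas phase. In electronic energy in the gas phase, the change from B3LYP-D3(BJ)/def2-SVP to B3LYP-D3(BJ)/6-31G(d)//B3LYP-D3(BJ)/def2-SVP moves the barrier, counted from the reactant at its lowest located minimum, by 0.4 kcal/mol, which counts as about the same.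

The next two levels leave out the dispersion term. The first of these uses the basis set of the structures, and the step comes out with a 12.4 kcal/mol barrier in electronic energy above the reactant at its lowest located minimum at B3LYP/def2-SVP//B3LYP-D3(BJ)/def2-SVP in the gas phase. For the two sides there is a 1.5 kcal/mol reaction energy in electronic energy between the separate, relaxed molecules of the two sides at B3LYP/def2-SVP//B3LYP-D3(BJ)/def2-SVP in the gas phase. In electronic energy in the gas phase, the change from B3LYP-D3(BJ)/def2-SVP to B3LYP/def2-SVP//B3LYP-D3(BJ)/def2-SVP moves the barrier, counted from the reactant at its lowest located minimum, by 0.0 kcal/mol, which counts as about the same.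

The second of these uses the other basis set, and the step comes out with a 12.0 kcal/mol barrier in electronic energy above the reactant at its lowest located minimum at B3LYP/6-31G(d)//B3LYP-D3(BJ)/def2-SVP in the gas phase. The two sides then stand apart by a 1.2 kcal/mol reaction energy in electronic energy between the separate, relaxed molecules of the two sides at B3LYP/6-31G(d)//B3LYP-D3(BJ)/def2-SVP in the gas phase. In electronic energy in the gas phase, the change from B3LYP-D3(BJ)/def2-SVP to B3LYP/6-31G(d)//B3LYP-D3(BJ)/def2-SVP moves the barrier, counted from the reactant at its lowest located minimum, by 0.4 kcal/mol, which counts as about the same.

One further functional remains, taken with the basis set of the structures. With it, the step has a 14.6 kcal/mol barrier in electronic energy above the reactant at its lowest located minimum at ωB97X-D/def2-SVP//B3LYP-D3(BJ)/def2-SVP in the gas phase. The two sides are separated by a 0.7 kcal/mol reaction energy in electronic energy between the separate, relaxed molecules of the two sides at ωB97X-D/def2-SVP//B3LYP-D3(BJ)/def2-SVP in the gas phase. In electronic energy in the gas phase, the change from B3LYP-D3(BJ)/def2-SVP to ωB97X-D/def2-SVP//B3LYP-D3(BJ)/def2-SVP raises the barrier, counted from the reactant at its lowest located minimum, by 2.2 kcal/mol.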